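Here is the step as drawn: `C[C:6]1(C)[S:5][CH:3]=[CH:1][CH:2]=[C:7]1C1CCC1>>C[C:6](C)=[C:7](C1CCC1)/[CH:2]=[CH:1]\[CH:3]=[S:5]`.

The forecaster's first thought went to the open form: it would carry a new double bond with four carbon substituents. Those substituents are read straight off the drawing. C6 bears two methyl groups, and C7 bears the cyclobutyl group and the chain through C2.

What kind of step is this? As drawn, from left to right, this step is a six-electron ring opening of a 2H-thiopyran, in which the bond from sulfur to the saturated ring carbon breaks, to an open-chain thiocarbonyl compound with a cis middle double bond.

Which bonds are involved? The ring of the reactant holds six atoms: S5, C3, C1, C2, C7 and C6. S5-C6 breaks. C6-C7, C2-C1 and S5-C3 each rise to a double bond, while C7-C2 and C1-C3 each drop to a single bond.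

What should the barrier depend on? The forecaster expected the substitution at the new double bond to stabilise the open form and to lower the barrier relative to an unsubstituted ring. Against that, it reasoned that the thiocarbonyl group would bring a weak pi bond in place of a carbon-sulfur sigma bond. The forecaster concluded that the opening would be uphill in energy. From these opposing effects the forecaster inferred a value for the barrier.

Where should the saddle point lie on the path? An uphill opening should give a transition state with features of the product, with the breaking bond already long and the carbon-carbon bonds evened out. Even so, the forecaster concluded that the transition state would be central.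

How far apart should S5 and C6 be at that point? The forecaster reasoned that carbon-sulfur bonds started out long, so the separation should exceed that of carbon-carbon electrocyclic openings.

Now to the calculation, and to the breaking bond. The computed path has S5-C6 at 1.86 Å at the reactant end of the path and S5-C6 at 2.68 Å at the transition state. The forecast of 2.55 Å for S5-C6 proved 0.13 Å too short, which counts as a hit.

What does the opening cost overall? Unless something else is named, barriers are counted from the reactant at its lowest located minimum and given in free energy (harmonic, 1 atm), in the gas phase, at ωB97M-V/def2-TZVP//B3LYP-D3(BJ)/def2-SVP. For the whole opening the calculation gives a reaction energy of 18.1 kcal/mol at ωB97M-V/def2-TZVP//B3LYP-D3(BJ)/def2-SVP in the gas phase, in free energy (harmonic, 1 atm), between the reactant and the product, each at its lowest located minimum.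

Does a continuum medium move the barrier? Going from the gas phase to the SMD (solvation model based on density) continuum model of acetonitrile at B3LYP-D3(BJ)/def2-SVP, in electronic energy, moves the barrier, counted from the reactant at its lowest located minimum, by 0.5 kcal/mol: the two values count as about the same. Going from the gas phase to the SMD (solvation model based on density) continuum model of toluene at B3LYP-D3(BJ)/def2-SVP, in electronic energy, moves the barrier, counted from the reactant at its lowest located minimum, by 0.5 kcal/mol: the two values count as about the same.

How high is the barrier itself, and how does it depend on the functional and basis set? Keeping the structures of the saddle point and of the minima on both sides as B3LYP-D3(BJ)/def2-SVP gave them, the barrier in free energy (harmonic, 1 atm) above the reactant at its lowest located minimum in the gas phase is 22.6 kcal/mol at B3LYP-D3(BJ)/def2-SVP, 21.8 kcal/mol at B3LYP-D3(BJ)/6-31G(d), 29.0 kcal/mol at M06-2X/6-31G(d), 28.5 kcal/mol at ωB97X-D/6-311+G(d,p) and 31.0 kcal/mol at ωB97M-V/def2-TZVP. The blind forecast of 28.0 kcal/mol for the barrier in free energy (harmonic, 1 atm) above the reactant at its lowest located minimum at ωB97M-V/def2-TZVP//B3LYP-D3(BJ)/def2-SVP in the gas phase proved 3.0 kcal/mol too low.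

How far have the bonds come at the saddle point? Bond orders are Wiberg bond orders in the IAO basis and charges are IAO charges, at B3LYP-D3(BJ)/def2-SVP. Along the path the bonds change in one stage. The optimised saddle point has a bond order of 0.26 for S5-C6 at the transition state, and S5-C6 has covered 75% of the way to its product bond order. Among the bonds on their way to double bonds, the structure shows a bond order of 1.57 for S5-C3, a bond order of 1.45 for C6-C7 and a bond order of 1.46 for C2-C1. Beside them stand a bond order of 1.32 for C7-C2 and a bond order of 1.36 for C1-C3.

What happens to the charges on the two atoms of the breaking bond? The sulfur end has S5 with a charge of 0.15 e at the reactant end of the path and S5 with a charge of -0.08 e at the transition state. The carbon end has C6 with a charge of -0.01 e at the reactant end of the path and C6 with a charge of 0.12 e at the transition state.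

As for the place of the saddle point on the path, the blind forecast that the transition state would be central does not hold: the saddle point is late.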